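`Clc1ccc(/[CH:8]=[S+:1]/[O-:9])cc1.N#CC[C:2]#[CH:7]>>N#CC[C:2]1=[CH:7][O:9][S:1][C@@H:8]1c1ccc(Cl)cc1`

`Clc1ccc(/[CH:8]=[S+:1]/[O-:9])cc1.FC(F)(F)[C:2]#[CH:7]>>FC(F)(F)[C:2]1=[CH:7][O:9][S:1][C@@H:8]1c1ccc(Cl)cc1`

As drawn, from left to right, either reaction is a 1,3-dipolar cycloaddition of a sulfine (a thiocarbonyl oxide) to an alkyne.

In both reactions the sulfine is one and the same molecule. Its carbon C8 carries a hydrogen and a para-chlorophenyl ring and is double-bonded to S1; S1 is bonded to O9, and the drawing places a formal positive charge on S1 and a formal negative charge on O9. The partner in both reactions is a terminal alkyne, with C2 triple-bonded to C7 and a hydrogen on C7. Two bonds form in each reaction: C8-C2, between the sulfine carbon and the substituted alkyne carbon, and O9-C7, between the sulfine oxygen and the alkyne carbon that bears the hydrogen. C8-S1 drops to a single bond, and C2-C7, triple in the alkyne, is drawn double in the product. No bond breaks as drawn. The one group that is changed stands on C2, an atom of the new C8-C2 bond. In the cyanomethyl member it is a methylene carbon bearing a cyano group; in the trifluoromethyl member it is a carbon bearing three fluorine atoms. Each product is a neutral ring of five atoms, C2, C7, O9, S1 and C8, with the varied group on C2 and with C8 a stereocentre that bears its hydrogen and the para-chlorophenyl ring.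

No structure is optimised anew for either level: the geometries are those of B3LYP-D3(BJ)/def2-SVP; at 1.0 kcal/mol or less a gap counts as too close to call; for either member a barrier is the height above the separated molecules; every barrier below is an electronic energy in the gas phase. At B3LYP-D3(BJ)/def2-SVP the calculation gives 7.3 kcal/mol for the cyanomethyl member and 4.4 kcal/mol for the trifluoromethyl member; between the two lies a gap of 2.9 kcal/mol, the trifluoromethyl member being the lower. At B3LYP-D3(BJ)/def2-TZVP the barrier is 15.2 kcal/mol for the cyanomethyl member and 13.2 kcal/mol for the trifluoromethyl member: the trifluoromethyl member has the lower one, by 2.0 kcal/mol. The cyanomethyl member's barrier moves by +7.9 kcal/mol from B3LYP-D3(BJ)/def2-SVP to B3LYP-D3(BJ)/def2-TZVP, the trifluoromethyl member's by +8.8 kcal/mol: the gap (the trifluoromethyl member's barrier less the cyanomethyl member's) goes from -2.9 kcal/mol to -2.0 kcal/mol and so moves by 0.9 kcal/mol. Among 562 counted pairs that 457 reactions of the class form, the median size of a barrier's move is 8.1 kcal/mol, that of a gap's move 0.6 kcal/mol; 1.0 kcal/mol or less holds for eight of ten gaps; of the 276 pairs whose gap is called at B3LYP-D3(BJ)/def2-SVP, the order is kept at B3LYP-D3(BJ)/def2-TZVP by 217, turned round by none and too close to call for 59; the count holds this pair too. As for a further pair of this class, the gap at B3LYP-D3(BJ)/def2-SVP stands for the gap at B3LYP-D3(BJ)/def2-TZVP, give or take 1.0 kcal/mol in eight cases of ten; a barrier by itself moves by 8.1 kcal/mol in the median, at least twice as far as a gap (0.6 kcal/mol); how true either level is lies outside these numbers. The gap of this pair moves by 0.9 kcal/mol, which lies within the 1.0 kcal/mol of eight in ten; and the order stands: the lower barrier is the trifluoromethyl member's at B3LYP-D3(BJ)/def2-SVP and at B3LYP-D3(BJ)/def2-TZVP.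

How often such an estimate holds was counted on some computed cases of the class; for further cases it may hold less often.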